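Looking at `[CH2:9]=[CH:5]/[CH:4]=[CH:1]\[C:8](=[CH2:7])OC`, the forecaster thought at once of a ring closure of a conjugated triene. The drawn structures say the following. The chain runs C7, C8, C1, C4, C5, C9, with a methoxy group on C8. The two ends are methylene carbons, C7 and C9. In the product `CO[C:8]1=[CH:1][CH:4]=[CH:5][CH2:9][CH2:7]1` these two ends are joined, so a six-membered ring has closed. The one new bond is C9-C7, which forms. Along the chain the double and single bonds swap places. C9-C5 drops to a single bond, and C5-C4 rises to a double bond. C4-C1 drops to a single bond, and C1-C8 rises to a double bond. C8-C7 drops to a single bond. The methoxy group ends up on a double-bond carbon of the ring.

The forecaster reasoned that all six carbons would share the electrons evenly at the top of the climb, and it expected no separation of charge there. The methoxy group should in its view only nudge the barrier. The forecaster argued that such a group on the triene would bring the barrier a little below that of the unsubstituted chain. It also assumed that the starting point would be the stretched-out form of the triene, so that some cost for coiling up the chain should come on top.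

On the new bond, the forecaster reasoned that the closure should release energy, since a single bond would replace a double-bond component. It therefore expected the two ends to be still a long way apart at the saddle point. On where along the way the saddle point lies, the forecaster judged that the release of energy would pull it toward the starting side. It thought that the sharing of six electrons and the bending at the two ends would push it back, so it guessed a central transition state.

Now to what the calculation says about the shape of the path: the path has a single stage. The saddle point carries a single imaginary frequency of 510i cm-1. Its geometry has a C9-C7 distance of 2.31 Å at the transition state, against a C9-C7 distance of 1.53 Å at the product end of the path. On that separation of the two ends, the blind forecast of 2.20 Å for C9-C7 at the transition state was 0.11 Å too short, which counts as a hit.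

A word on terms for what comes next: by bond order is meant the Wiberg bond order in the IAO basis, by charge the IAO charge, at B3LYP-D3(BJ)/def2-SVP. The new bond appears as C9-C7 with a bond order of 0.41 at the transition state. The bonds drawn double in the triene stand as C9-C5 with a bond order of 1.49, C4-C1 with a bond order of 1.45 and C8-C7 with a bond order of 1.41. The bonds drawn single in the triene stand as C5-C4 with a bond order of 1.41 and C1-C8 with a bond order of 1.33. The charges on the two ends can be followed along the way. The optimised structures show C9 with a charge of -0.27 e at the reactant end of the path and C9 with a charge of -0.25 e at the transition state. For the other methylene end they show C7 with a charge of -0.35 e at the reactant end of the path and C7 with a charge of -0.32 e at the transition state. How far has the new bond come? In the calculation C9-C7 stands at 39% of its change in bond order. The blind forecast that the transition state would be central does not hold: the transition state is early.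

What remains is the energy, and here a convention is needed: barriers are counted from the reactant at its lowest located minimum; unless something else is named they are given in electronic energy, in the gas phase, at ωB97X-D/def2-SVP//B3LYP-D3(BJ)/def2-SVP. The closure comes with a -24.8 kcal/mol reaction energy in electronic energy between the separate, relaxed molecules of the two sides at ωB97X-D/def2-SVP//B3LYP-D3(BJ)/def2-SVP in the gas phase. The surroundings were tried as well. For the polar medium, going from the gas phase to the SMD (solvation model based on density) continuum model of acetonitrile at B3LYP-D3(BJ)/def2-SVP, in electronic energy, moves the barrier, counted from the reactant at its lowest located minimum, by 0.7 kcal/mol, which counts as about the same. For the unpolar one, going from the gas phase to the SMD (solvation model based on density) continuum model of toluene at B3LYP-D3(BJ)/def2-SVP, in electronic energy, moves the barrier, counted from the reactant at its lowest located minimum, by 0.7 kcal/mol, which counts as about the same. Other methods on the same geometries give their own values for the climb. One of them yields a 28.8 kcal/mol barrier in electronic energy above the reactant at its lowest located minimum at PBE0-D3(BJ)/def2-SVP//B3LYP-D3(BJ)/def2-SVP in the gas phase. Another yields a 32.2 kcal/mol barrier in electronic energy above the reactant at its lowest located minimum at ωB97M-V/def2-TZVP//B3LYP-D3(BJ)/def2-SVP in the gas phase. The reference method of this account has a 31.4 kcal/mol barrier in electronic energy above the reactant at its lowest located minimum at ωB97X-D/def2-SVP//B3LYP-D3(BJ)/def2-SVP in the gas phase. As to the height of the climb, the blind forecast of 29.0 kcal/mol for the barrier in electronic energy above the reactant at its lowest located minimum at ωB97X-D/def2-SVP//B3LYP-D3(BJ)/def2-SVP in the gas phase was 2.4 kcal/mol too low.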